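`N[CH:5]([OH:3])[CH:9]=[CH2:8]`

The structures as drawn place one substituent, an amino group, on the reacting atoms. C5 carries an amino group and the hydroxyl oxygen O3, and it is joined to C9. C9 is doubly bonded to C8, a terminal methylene carbon with no other group on it. The step under discussion is `N[CH:5]([OH:3])[CH:9]=[CH2:8]>>N/[CH:5]=[CH:9]/[CH2:8][OH:3]`. Only O3 changes partner, moving from C5 to C8 across C9. The C8-O3 bond forms and the C5-O3 bond breaks, while C8-C9 drops to a single bond and C5-C9 rises to a double bond. The amino group stays on C5.

From these structures the forecaster reasoned that the amino group on C5 would be the decisive feature. The nitrogen lone pair should push into the empty orbital emerging as C5-O3 stretches. Positive charge should then spread over C5, C9 and C8. The forecaster reasoned that breaking C5-O3 would be much easier than forming C8-O3. C5-O3 was expected to change first, and C8-O3 was expected to trail it. The path should run in two stages, with the separation finished first and the new bond closed in a distinct phase. The forecaster judged that the transition state would be central, midway between the two ends. The forecaster judged that a gas-phase saddle like an ion pair with a bare hydroxide would set the barrier even with the amino group's help.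

For what follows, energies are given in electronic energy at B3LYP-D3(BJ)/def2-SVP in the gas phase, unless something else is named, and a barrier is counted from the minimum at the reactant end of the path. Likewise, charges are IAO charges and bond orders are Wiberg bond orders in the IAO basis.

The two bonds to O3 are the ones to follow along the path: 50% into the stretch of the path in which the bonds change, the electronic energy at B3LYP-D3(BJ)/def2-SVP in the gas phase stands at 58.0 kcal/mol above the minimum at the reactant end of the path; C8-O3 is 2.27 Å long (bond order 0.27), C5-O3 is 2.21 Å long (0.37). Where does the transition state lie? The transition state lies at 56% of the stretch of the path in which the bonds change. The climb to it comes out as a barrier of 59.2 kcal/mol in electronic energy above the minimum at the reactant end of the path at B3LYP-D3(BJ)/def2-SVP in the gas phase. Beside it stands a barrier of 59.6 kcal/mol in electronic energy above the minimum at the reactant end of the path at ωB97M-V/def2-TZVP//B3LYP-D3(BJ)/def2-SVP in the gas phase. For the height of the saddle, the blind forecast of 36.0 kcal/mol for the barrier in electronic energy above the minimum at the reactant end of the path at B3LYP-D3(BJ)/def2-SVP in the gas phase lies 23.2 kcal/mol under the calculated value. Its position is a separate matter: the blind forecast that the transition state would be central holds: judged by how far the bond changes have come, the transition state is central.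

Do C5-O3 and C8-O3 change together or one after the other? The forecast that C5-O3 would change before C8-O3 along the path holds: along the path C8-O3 lags behind C5-O3. C5-O3 is half changed at 41% of the stretch of the path in which the bonds change, and C8-O3 is half changed at 65% of that stretch. Then the shape of the profile: the blind forecast that the path would run in two stages does not hold: the path runs in one stage.

Back to C8-O3 and C5-O3: 99% into the stretch of the path in which the bonds change, the electronic energy at B3LYP-D3(BJ)/def2-SVP in the gas phase stands at 19.4 kcal/mol above the minimum at the reactant end of the path; C8-O3 is 1.53 Å long (bond order 0.90), C5-O3 is 2.45 Å long (0.03). The point at 99% of that stretch is not the path's end: its energy stands 18.4 kcal/mol above the minimum at the product end of the path. The calculation puts the step at a 1.0 kcal/mol reaction energy in electronic energy between the minima at the two ends of the path at B3LYP-D3(BJ)/def2-SVP in the gas phase.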